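`C[CH:8]=[N+:2]=[N-:5].COC[C:6]#[C:7]C`

Take a look at the groups on the reacting atoms. Every member of this series starts from the same diazo compound, `C[CH:8]=[N+:2]=[N-:5]`, in which C8 carries one methyl group and one hydrogen, N2 stands in the middle of the chain and N5 stands at its end. The other partner is an alkyne whose two ends differ: C7 carries a methyl group in all four members, and C6 carries the group that varies. Here is the methoxymethyl member as drawn, with its labels: `C[CH:8]=[N+:2]=[N-:5].COC[C:6]#[C:7]C>>COC[C:6]1=[C:7](C)[C@H:8](C)[N:2]=[N:5]1`.

What happens to these atoms? Two bonds form, C8-C7 and N5-C6, and the reacting atoms make up a ring of five atoms at the transition state. In the drawn product, C8-N2 drops to a single bond, and C7-C6 is drawn as a double bond. You can trace the ring yourself: C8, N2, N5, C6, C7, and back to C8. Notice that C8 keeps its methyl group and its hydrogen, and C7 keeps its methyl group.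

So what differs? You only need to read the alkynes: `C[C:7]#[C:6]COC` for methoxymethyl, `C[C:7]#[C:6]C(F)(F)F` for trifluoromethyl, `C[C:7]#[C:6]SC` for methylthio and `C[C:7]#[C:6]CO` for hydroxymethyl. Sort them by the atom attached to C6. In the methylthio member that atom is sulfur. In the other three it is carbon, and in the trifluoromethyl member this carbon bears three fluorine atoms. In the methoxymethyl and hydroxymethyl members it is a methylene carbon, and the oxygen sits one atom further out.

What should that group do to the barrier? The forecaster reasoned that density would be pushed toward C6 and that a group able to stabilize it would ease the climb. The forecaster judged the trifluoromethyl group to be the strongest acceptor in the set and expected it to give the lowest barrier. The forecaster thought that sulfur on C6 would stabilize the charge and expected the methylthio member to be the second easiest. A saturated carbon would insulate the hydroxymethyl and methoxymethyl groups from C6, and their barriers should lie close together above the other two. The forecaster guessed that a small contact from the hydroxyl hydrogen to N5 would put the hydroxymethyl member just below the methoxymethyl member.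

You need one convention for the energies: unless something else is named, an energy here is an electronic energy at ωB97M-V/def2-TZVP on geometries from B3LYP-D3(BJ)/def2-SVP in the gas phase and a barrier is counted from the separated molecules.

Now the barriers. The blind forecast that the barriers would rise in the order the trifluoromethyl member, the methylthio member, the hydroxymethyl member and the methoxymethyl member holds as far as the calculation tells them apart: in rising order of the barrier in electronic energy above the separated molecules at ωB97M-V/def2-TZVP//B3LYP-D3(BJ)/def2-SVP in the gas phase: the trifluoromethyl member, 12.4 kcal/mol; the methylthio member, 14.4 kcal/mol, and the hydroxymethyl member, 15.2 kcal/mol, and the methoxymethyl member, 15.2 kcal/mol, about the same.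

How wide is that spread? The calculation finds a range of 2.8 kcal/mol between the lowest and the highest value of the barrier in electronic energy above the separated molecules at ωB97M-V/def2-TZVP//B3LYP-D3(BJ)/def2-SVP in the gas phase in the series. Taking the energies from the geometry method itself, you get a range of 2.3 kcal/mol between the lowest and the highest value of the barrier in electronic energy above the separated molecules at B3LYP-D3(BJ)/def2-SVP in the gas phase in the series.

Next, ask what the finished ring is worth, one member at a time. With the methoxymethyl group on C6 you get a reaction energy for the methoxymethyl member of -58.9 kcal/mol in electronic energy between the separate, relaxed molecules of the two sides at ωB97M-V/def2-TZVP//B3LYP-D3(BJ)/def2-SVP in the gas phase. The trifluoromethyl group brings a reaction energy for the trifluoromethyl member of -60.2 kcal/mol in electronic energy between the separate, relaxed molecules of the two sides at ωB97M-V/def2-TZVP//B3LYP-D3(BJ)/def2-SVP in the gas phase. The methylthio group comes with a reaction energy for the methylthio member of -58.5 kcal/mol in electronic energy between the separate, relaxed molecules of the two sides at ωB97M-V/def2-TZVP//B3LYP-D3(BJ)/def2-SVP in the gas phase. And the hydroxymethyl group gives a reaction energy for the hydroxymethyl member of -59.7 kcal/mol in electronic energy between the separate, relaxed molecules of the two sides at ωB97M-V/def2-TZVP//B3LYP-D3(BJ)/def2-SVP in the gas phase.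

Now go to the saddle point itself, where you need one definition: by bond order is meant the Wiberg bond order in the IAO basis, at B3LYP-D3(BJ)/def2-SVP. How far has the ring formed there? The transition state is early in all four members. Here are the averages for the two members with a different atom on C6 or a fluorinated carbon there: the two forming bonds have made 24% of their change in bond order on average at the transition state of the trifluoromethyl member, and the two forming bonds have made 25% of their change in bond order on average at the transition state of the methylthio member. The two oxygen-bearing groups go the same way in the telling: the two forming bonds have made 25% of their change in bond order on average at the transition state of the methoxymethyl member, and the two forming bonds have made 26% of their change in bond order on average at the transition state of the hydroxymethyl member.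

What about the distances? Take the bond to the carbon that carries the varied group. In rising order of the length of N5-C6 at the transition state: the trifluoromethyl member, 2.33 Å, and the methoxymethyl member, 2.34 Å, about the same; the hydroxymethyl member, 2.38 Å, and the methylthio member, 2.40 Å, about the same. Then turn to the other new bond. The optimised structures have C8-C7 measuring 2.29 Å at the transition state of the trifluoromethyl member and C8-C7 measuring 2.23 Å at the transition state of the methylthio member. For the remaining pair you find C8-C7 measuring 2.26 Å at the transition state of the methoxymethyl member and C8-C7 measuring 2.25 Å at the transition state of the hydroxymethyl member.

One last question: how evenly do the two new bonds change? The calculation assigns a synchronicity of 0.84 at the transition state of the trifluoromethyl member and a synchronicity of 0.84 at the transition state of the hydroxymethyl member. The other two members come with a synchronicity of 0.85 at the transition state of the methoxymethyl member and a synchronicity of 0.79 at the transition state of the methylthio member.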